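The 3-furyl member: `C=CC[N:5]=[N+:8]=[N-:7].c1cc(C[C:2]#[CH:4])co1>>C=CC[n:5]1[n:8][n:7][c:2](Cc2ccoc2)[cH:4]1`. The trifluoromethoxy member: `C=CC[N:5]=[N+:8]=[N-:7].FC(F)(F)OC[C:2]#[CH:4]>>C=CC[n:5]1[n:8][n:7][c:2](COC(F)(F)F)[cH:4]1`. Taken from left to right as drawn, each of the two reactions is a 1,3-dipolar cycloaddition of an azide to an alkyne.

One group separates the two structures: the 3-furyl member carries a 3-furyl ring where the trifluoromethoxy member carries a trifluoromethoxy group. The left-hand side of each reaction holds two molecules: allyl azide, with its chain of N5, N8 and N7, and an alkyne with its triple bond between C2 and C4. The right-hand side holds one molecule, with a five-membered ring of N5, N8, N7, C2 and C4. In both members, N5-C4 forms and N7-C2 forms, and these two new bonds close the ring. The triple bond is gone, and C2 and C4 are ring neighbours. The formal charges of the azide, plus on N8 and minus on N7, are gone as well. On the left-hand side, C2 is bonded to a methylene carbon, and the changed group is bonded to that methylene: through a ring carbon in the 3-furyl member, through oxygen in the trifluoromethoxy member. On the right-hand side, the methylene stands on the ring at C2. The changed group thus sits one carbon away from C2, and further off from C4, N5 and N7.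

Two reaction energies within 1.0 kcal/mol of each other are too close to call; otherwise the more negative one is named as the lower; neither the kind of energy nor the medium changes: each number is an electronic reaction energy in the gas phase; a reaction energy is, for both members, the difference between the separate, relaxed molecules of the two sides, left-hand side subtracted from right-hand side; reactants and products keep the structures optimised at B3LYP-D3(BJ)/def2-SVP, at whichever level their energy is computed. At B3LYP/def2-SVP the 3-furyl member shows a reaction energy of -70.0 kcal/mol, the trifluoromethoxy member one of -72.6 kcal/mol: a difference of 2.6 kcal/mol, and the trifluoromethoxy member lies lower. For the reaction energy at B3LYP-D3(BJ)/def2-SVP the calculation returns -76.7 kcal/mol for the 3-furyl member and -78.5 kcal/mol for the trifluoromethoxy member; the difference comes to 1.8 kcal/mol, and the lower value belongs to the trifluoromethoxy member. The difference, the trifluoromethoxy member's reaction energy less the 3-furyl member's, is itself a reaction energy: that of a formal exchange, the trifluoromethoxy member's reaction run forwards and the 3-furyl member's run backwards. Putting B3LYP-D3(BJ)/def2-SVP in place of B3LYP/def2-SVP shifts the 3-furyl member's reaction energy by -6.7 kcal/mol and the trifluoromethoxy member's by -5.9 kcal/mol; that takes the difference from -2.6 kcal/mol to -1.8 kcal/mol: a change of 0.8 kcal/mol. In this class, where 697 pairs of 504 reactions are counted, by size, reaction energies shift by 6.4 kcal/mol in the median and differences change by 0.5 kcal/mol; eight in ten differences change by no more than 1.0 kcal/mol; ranking is possible at B3LYP/def2-SVP for 446 pairs: at B3LYP-D3(BJ)/def2-SVP the ranking comes out the same in 388, opposite in 4, too close to call in 54; this pair was itself counted for the class. Looking ahead to the next pair of this class, estimate the difference at B3LYP-D3(BJ)/def2-SVP by the one at B3LYP/def2-SVP; eight times out of ten the two lie within 1.0 kcal/mol; of the 446 ranked pairs the ranking survives in 388; single reaction energies are shifted at least twice as much, 6.4 kcal/mol against 0.5 kcal/mol in the median; the 1.0 kcal/mol reflects how the differences scatter, not how accurate either level is. Carried over unchanged, this pair's difference would be off by 0.8 kcal/mol, within the 1.0 kcal/mol allowed; the trifluoromethoxy member stays the lower member, at B3LYP/def2-SVP and at B3LYP-D3(BJ)/def2-SVP.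

How often such an estimate holds was counted on some computed cases of the class; for further cases it may hold less often.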